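Take the step as drawn, and ask which bonds have to be made and which have to be broken: `CC[C:7](C)=[N+:3]=[N-:8].C[C:4]#[CH:6]>>CC[C@@:7]1(C)[N:3]=[N:8][CH:6]=[C:4]1C`. The step drawn here, read from left to right, is a 1,3-dipolar cycloaddition of a diazo compound to an alkyne.

Which bonds have to be made? Two of them, C7-C4 and N8-C6, each joining an atom of one molecule to an atom of the other. And which have to be broken? Read the drawing with care: no bond here is lost outright. C7-N3 drops to a single bond and C4-C6 drops to a double bond, and each pair of atoms stays joined. N3-N8 is drawn as a double bond on both sides of the arrow.

Now the molecules. What is the first one? `CC[C:7](C)=[N+:3]=[N-:8]` is the diazo compound, with the chain C7, N3, N8. C7 is its carbon end, and it bears a methyl group and an ethyl group and no hydrogen. N3 is the middle atom and carries the formal plus charge; N8 is the end nitrogen and carries the formal minus charge. And the second? `C[C:4]#[CH:6]` is propyne, with the triple bond between C4 and C6. C4 bears a methyl group; C6 is the terminal carbon and bears a hydrogen.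

Which end meets which? As drawn, the carbon end C7 bonds to C4, the alkyne carbon with the methyl group, and the nitrogen end N8 bonds to C6, the alkyne carbon with the hydrogen. At the transition state the reacting atoms form a ring of five atoms.

What stands on the right of the arrow? `CC[C@@:7]1(C)[N:3]=[N:8][CH:6]=[C:4]1C` has a new five-membered ring, closed by C7-C4 and N8-C6, and the formal charges are gone. C7 now bears four single bonds, to its methyl group, its ethyl group, N3 and C4, and the drawing gives that centre a defined configuration.

In this class two molecules meet at the saddle point; level, geometries and harmonic frequencies: B3LYP-D3(BJ)/def2-SVP; ideal gases, 298.15 K, 1 atm each; barriers count from the separated molecules. Added here are the changes in zero-point energy and thermal enthalpy and the entropy term, which is minus the temperature times the change in entropy. This reaction's barrier: 12.0 kcal/mol in electronic energy, 24.8 kcal/mol in free energy; the correction is +12.8 kcal/mol. Two molecules become one unit at the saddle point, so free motion turns into vibration: the entropy term alone comes to +12.3 kcal/mol. Over 227 counted reactions of the class: a median of +12.8 kcal/mol, +11.6 kcal/mol to +14.4 kcal/mol for four in five; here it lies inside that range. Adding 12.8 kcal/mol to the electronic barrier of each of these reactions gave the one in free energy to within 1.6 kcal/mol in at least four cases in five: the margin to keep. For this reaction the sum is 24.8 kcal/mol, the computed barrier 24.8 kcal/mol: a gap of 0.0 kcal/mol, inside the margin.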